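When a proton goes from nitrogen to oxygen over one relay molecule, do the four bonds involved change in a single sweep, or does one proton wait for the other? We put the step on the board: `C/C(Cl)=[C:5](/[NH2+:7]c1ccc(Cl)cc1)[O-:1].[OH2:3]>>C/C(Cl)=[C:5](/[NH:7]c1ccc(Cl)cc1)[OH:1].[OH2:3]`. The step drawn here, read from left to right, is a proton transfer step of an addition of a nitrogen nucleophile to a heterocumulene (the proton moves in the zwitterion over one relay molecule). Partner A is `C/C(Cl)=[C:5](\[O-:1])[NH2+:7]c1ccc(Cl)cc1`, which bears O1, C5, N7 and H7, and partner B is `[OH2:3]`, which bears O3 and H3.

Let us read the structures from left to right. In partner A, C5 carries O1, which bears the formal negative charge, and N7, which bears the formal positive charge. N7 also holds H7 and a benzene ring with a chlorine para to the nitrogen. The remaining neighbour of C5 is a carbon, joined to it by a double bond, that carries a chlorine and a methyl group. Comparing the two sides, H7 leaves N7 and ends on O3, while H3 leaves O3 and ends on O1. So two bonds form, H7-O3 and O1-H3, and two break, H7-N7 and O3-H3. Partner B trades one hydrogen for another, and partner A ends with no formal charges.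

Now to the saddle point. Bond orders are Wiberg bond orders in the IAO basis and charges are IAO charges, at B3LYP-D3(BJ)/ma-def2-SVP (with p functions on hydrogen). How long are the four bonds there, how far has each come, and does charge pass between the partners?

The saddle point is a structure with a single imaginary frequency of 1377i cm-1. The optimised geometry has 1.23 Å for H7-O3 and 1.31 Å for O1-H3 and 1.29 Å for H7-N7 and 1.14 Å for O3-H3 at the transition state. To judge these lengths we need the ends of the path. The bonds that break begin with H7-N7 measuring 1.05 Å at the reactant end of the path and O3-H3 measuring 0.99 Å. The bonds that form finish with H7-O3 measuring 0.97 Å at the product end of the path and O1-H3 measuring 0.99 Å.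

We follow H7 through its transfer in bond order: H7-O3 has covered 44% of the way to its product bond order at the transition state, and H7-N7 has covered 42% of the way to its product bond order. At the transition state, H7-O3 and H7-N7 are about equally far along. For the other proton, O1-H3 has covered 39% of the way to its product bond order at the transition state, and O3-H3 has covered 38% of the way to its product bond order. On average the four forming and breaking bonds stand at 41% of their change in bond order, and this is a central transition state. The saddle point also has a synchronicity of 0.97 at the transition state.

Does one proton wait for the other? Along the path the bonds change in one stage, and along the path H7-O3 and O1-H3 change together.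

And the charge? Partner B has given up 0.06 e of charge at the transition state, and partner A has taken up 0.06 e of charge at the transition state.

That leaves the energy of the relay. The level is ωB97M-V/def2-TZVP//B3LYP-D3(BJ)/ma-def2-SVP (with p functions on hydrogen) in a conductor-like polarizable continuum model of water and the energies are given in electronic energy, unless something else is named; a barrier is counted from the complex of the two partners; the geometries were optimised in that medium too. For the climb, the calculation gives a 7.9 kcal/mol barrier at ωB97M-V/def2-TZVP//B3LYP-D3(BJ)/ma-def2-SVP (with p functions on hydrogen) in a conductor-like polarizable continuum model of water, in electronic energy, above the complex of the two partners. Where does the step end? The calculation places it at a reaction energy of -12.4 kcal/mol at ωB97M-V/def2-TZVP//B3LYP-D3(BJ)/ma-def2-SVP (with p functions on hydrogen) in a conductor-like polarizable continuum model of water, in electronic energy, between the minima at the two ends of the path.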